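Picture what the forecaster had in front of it: two drawn molecules, the list of bonds that change, and the question. It had no geometry, no energy and no orbital. You are in the same seat for a moment, so look at the drawings with me.

The starting materials are `Br[c:5]1[cH:9][cH:7][cH:6]o1` and `O=C/[CH:1]=[CH:3]/C(F)(F)F`, and partner A is `Br[c:5]1[cH:9][cH:7][cH:6]o1`, which bears C5, C6, C7 and C9, and partner B is `O=C/[CH:1]=[CH:3]/C(F)(F)F`, which bears C1 and C3. The ring of partner A has five atoms, one of them oxygen, and the bromine sits on C5. C6 is the other carbon next to the oxygen, and it bears a hydrogen. In partner B, C1 is the carbon next to the aldehyde group. C3 bears the trifluoromethyl group. What has to happen? C5-C1 forms and C6-C3 forms, and the product `O=C[C@H]1[C@H](C(F)(F)F)[C@H]2C=C[C@]1(Br)O2` keeps the oxygen as a bridge. The reacting atoms form a ring of six atoms at the transition state, and its shape is endo.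

Now the reasoning from the drawings. The forecaster reasoned that the ring of partner A would give up its special stability on reacting, so the barrier should lie above that of an open-chain analogue. It thought that the aldehyde and trifluoromethyl groups should bring down the empty orbital of partner B, which would ease the climb again. The forecaster argued that the lone pairs of bromine would push the greatest nucleophilic character onto C6. It reasoned that the aldehyde group should make C3 the more electrophilic end of the double bond. From this the forecaster concluded that C6-C3 would be the shorter contact at the saddle point, and that C5-C1 should be the longer one. The saddle point itself was expected roughly midway along the path.

How long are the two contacts, then? Take the bromine-bearing end, where the optimised saddle point has C5-C1 at 2.50 Å at the transition state. The forecast of 2.60 Å for C5-C1 came out 0.10 Å too long, which counts as a hit. At the other end of the ring the same structure shows C6-C3 at 1.92 Å. For this contact, the forecast of 2.12 Å for C6-C3 came out 0.20 Å too long.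

Lengths tell you where the atoms are; how far has the bonding come? A word on definitions before that: the charges are IAO charges and the bond orders are of Wiberg's kind, in the IAO basis, at B3LYP-D3(BJ)/def2-SVP. In these terms C5-C1 stands at 24% of its change in bond order at the transition state, and C6-C3 stands at 57% of its change in bond order. The calculation also averages the pair: on average the two forming bonds stand at 41% of their change in bond order. On the place of the saddle point along the path, the blind forecast that the transition state would be central holds: the saddle point is central.

You may ask whether electrons have moved between the molecules by this point. They have: partner A has given up 0.25 e of charge at the transition state.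

That leaves the height of the climb. Here is the convention you need: energies are given in electronic energy at ωB97M-V/def2-TZVP//B3LYP-D3(BJ)/def2-SVP in the gas phase, unless something else is named, and a barrier is counted from the separated molecules. The saddle point comes with a barrier of 14.8 kcal/mol in electronic energy above the separated molecules at ωB97M-V/def2-TZVP//B3LYP-D3(BJ)/def2-SVP in the gas phase. The blind forecast of 20.0 kcal/mol for the barrier in electronic energy above the separated molecules at ωB97M-V/def2-TZVP//B3LYP-D3(BJ)/def2-SVP in the gas phase came out 5.2 kcal/mol too high.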